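`C[C:6]#[N+:3][O-:4].COC(=O)[C:7](Cl)=[CH2:1]`

On C6 of `C[C:6]#[N+:3][O-:4]`, acetonitrile oxide, sits a methyl group, and that group and N3 are the two neighbours of this carbon. N3 carries a formal positive charge, and O4, bonded to N3 alone, carries a formal negative one. In `COC(=O)[C:7](Cl)=[CH2:1]`, the methyl ester of an acrylic acid with chlorine on its alpha carbon, C7 bears two substituents: the chlorine atom and the ester group, which is joined through its carbonyl carbon. C1 is the other end of the carbon-carbon double bond, a methylene end with two hydrogens and no further group. The two substituted atoms that enter the reaction are therefore C6, with its methyl group, and C7, with its chlorine atom and its ester group.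

In the reaction C6-C7 forms and O4-C1 forms, C7-C1 drops to a single bond, and C6-N3, a triple bond as drawn in the reactant, stands as a double bond in the product.

The product is `COC(=O)[C@:7]1(Cl)[C:6](C)=[N:3][O:4][CH2:1]1`. Its ring has five atoms, which run C7, C6, N3, O4, C1 and back to C7, and the structure carries no formal charges. The methyl group stays on C6, which is now a ring carbon doubly bonded to N3. The chlorine atom and the ester group both stay on C7, which is now a ring carbon with four different groups around it and is drawn as a single configuration. The ester keeps its carbonyl and its methoxy group as drawn. C1 remains a methylene group, now lying in the ring between C7 and O4.

48 reactions that we have computed ourselves make up a card of this reaction's class: each, as drawn, a 1,3-dipolar cycloaddition of a nitrile oxide to an alkene, each with a path that joins its two ends; all of them are computed here along the path that bonds the substituted carbon of the alkene to the carbon end of the dipole, pair a nitrile oxide with a 1,1-disubstituted alkene, and vary in the group on the nitrile oxide's carbon and in the group on the acrylate carbon that bears the ester. The level is ωB97M-V/def2-TZVP//B3LYP-D3(BJ)/def2-SVP in the gas phase, the energies are electronic, and a barrier counts from the separated molecules. On the card the middle eight tenths of the barriers run from 9.2 kcal/mol to 14.7 kcal/mol, around a median of 11.9 kcal/mol. With each member left out in turn, the median of the others misses its barrier by 1.8 kcal/mol on the mean and comes within two kcal/mol for 58% of them. This reaction's own estimate, made without it, is 11.9 kcal/mol. The barrier from the calculation itself is 11.8 kcal/mol. Among the card's barriers this one lies inside the span that holds eight of ten. The estimate is 0.1 kcal/mol too high; this miss is smaller than the card's mean error, 1.8 kcal/mol. At the saddle point, C6-C7: between 2.20 Å and 2.29 Å in eight of ten of the card's reactions, 2.24 Å by the card's estimate, 2.24 Å in the calculation; O4-C1: between 2.11 Å and 2.25 Å in eight of ten of the card's reactions, 2.20 Å by the card's estimate, 2.11 Å in the calculation. By how far its bonds have changed, this is an early transition state.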